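Student: When `[N-]=[N+]=O` meets `C=CC(=O)Oc1ccccc1`, how does the ring close, and how high is the climb?

Start with what the drawings show. In `[N-:7]=[N+:4]=[O:8]` three atoms stand in a row: N7 at one end with a formal negative charge, N4 in the middle with a formal positive charge, O8 at the other end. In `O=C(Oc1ccccc1)[CH:6]=[CH2:3]` the reacting double bond is C3-C6. C3 is a plain methylene end that bears only hydrogens. C6 bears one hydrogen and the carbonyl carbon of the ester group, whose single-bonded oxygen is joined to a phenyl ring. The ester group is thus next to C6 and one atom further from C3.

Now the product, `O=C(Oc1ccccc1)[C@H:6]1[N:7]=[N:4][O:8][CH2:3]1`. O8 is joined to C3 and N7 is joined to C6, so two new bonds have appeared, O8-C3 forms and N7-C6 forms. The ring as drawn has five members, three from the one molecule and two from the other. Inside it, C3-C6 drops to a single bond and O8-N4 drops to a single bond, while N7 and N4 are drawn with a double bond on both sides of the arrow. C6 becomes a stereocentre that still carries the ester group. At the saddle point the reacting atoms form a ring of five atoms, and the ester carbonyl group is s-cis to the reacting double bond.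

That leaves questions the drawings cannot settle. Where do O8 and N7 stand relative to their carbon atoms at the reactant end of the path? Where on the path is the top, and how high is it? What do the two new bonds look like near the product end?

Two conventions are needed: the bond orders are of Wiberg's kind, in the IAO basis and the charges are IAO charges; and unless something else is named, an energy here is an electronic energy at B3LYP-D3(BJ)/def2-SVP in the gas phase, and a barrier is counted from the complex of the two partners.

Look at the reactant end, at the two gaps that must close. In the calculation, 5% into the stretch of the path in which the bonds change, the electronic energy at B3LYP-D3(BJ)/def2-SVP in the gas phase stands at 13.1 kcal/mol above the complex of the two partners; O8-C3 is 2.38 Å long (bond order 0.07), N7-C6 is 2.49 Å long (0.05).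

Next, where is the top? Along the computed path the transition state lies at 50% of the stretch of the path in which the bonds change, and judged by how far the bond changes have come, the transition state is central. As for the overall form, the path has a single stage.

How high is that top? The geometry's own level gives a barrier of 27.5 kcal/mol in electronic energy above the complex of the two partners at B3LYP-D3(BJ)/def2-SVP in the gas phase. A second energy evaluation on the same geometries yields a barrier of 31.1 kcal/mol in electronic energy above the complex of the two partners at ωB97M-V/def2-TZVP//B3LYP-D3(BJ)/def2-SVP in the gas phase.

How do the two new bonds progress? The computed bond orders say that O8-C3 is half changed at 54% of the stretch of the path in which the bonds change, and that N7-C6 is half changed at 55% of that stretch.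

Finally, turn to the product end and look again at the same two contacts, now as ring bonds: 95% into the stretch of the path in which the bonds change, the electronic energy at B3LYP-D3(BJ)/def2-SVP in the gas phase stands at 6.2 kcal/mol above the complex of the two partners; O8-C3 is 1.53 Å long (bond order 0.86), N7-C6 is 1.63 Å long (0.87).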